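Notes on this one, straight from the drawing: `CO[C:8](=[S:7])[O:9][c:6]1ccc(-c2ccccc2F)cc1>>CO[C:8]([S:7][c:6]1ccc(-c2ccccc2F)cc1)=[O:9]`. The step drawn here, read from left to right, is a 1,3 shift of an aryl group from oxygen to sulfur in O-aryl thiono compounds.

C8 bears a methoxy group, a double bond to S7 and a single bond to O9. O9 links C8 to C6, so the reactant is a thionocarbonate with a methyl group on one oxygen and an aryl group on the other. S7 is terminal, bonded to C8 alone. C6 is a carbon of a benzene ring, and both ring positions ortho to it carry hydrogen. The ring carbon para to C6 carries a second benzene ring, which has a fluorine on the ortho carbon next to the bond between the two rings. The atoms C6, O9, C8 and S7 make an open chain in the reactant, with C6 and S7 at its two ends.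

Now the changes. C6-S7 forms and C6-O9 breaks. In the same step, O9-C8 rises to a double bond and C8-S7 drops to a single bond. What is new in the product, a thiolcarbonate, is the bond from S7 to the aryl carbon C6 and the carbonyl group at C8: S7 now links C8 to the ring, and O9 is the terminal atom, bonded to C8 alone.

Gas phase, electronic energies, barriers from the reactant at its lowest located minimum; the geometries come from B3LYP-D3(BJ)/def2-SVP. The barrier of this step: 43.7 kcal/mol at B3LYP-D3(BJ)/def2-SVP; 45.3 kcal/mol at ωB97M-V/def2-TZVP; the move, +1.6 kcal/mol. In its class 253 steps are computed alike, median move +1.6 kcal/mol; between +1.0 kcal/mol and +2.2 kcal/mol fall eight of ten moves: this step lies inside that span. Take what B3LYP-D3(BJ)/def2-SVP gives for the barrier of a next step computed alike, add the class's median, and the result estimates the ωB97M-V/def2-TZVP barrier within an allowance of 0.6 kcal/mol: in eight of ten cases or more a counted step stayed within the allowance. With nothing added this step's barriers at B3LYP-D3(BJ)/def2-SVP and at ωB97M-V/def2-TZVP lie 1.6 kcal/mol apart; counting the median in, the sum is 45.3 kcal/mol, the distance 0.0 kcal/mol: within the allowance. This step belongs to the 253 steps counted.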